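The reaction as drawn is `CC(C)(C)[CH:5]=[N+:8]=[N-:1].COC(=O)C[C:2]#[CH:6]>>COC(=O)C[C:2]1=[CH:6][C@H:5](C(C)(C)C)[N:8]=[N:1]1`. In this member the diazo partner is `CC(C)(C)[CH:5]=[N+:8]=[N-:1]`: C5 carries a tert-butyl group and one hydrogen, and N8 and N1 run on from it. The alkyne `[CH:6]#[C:2]CC(=O)OC` has a hydrogen on C6, and on C2 a methylene that leads to the methyl ester. In the other member the diazo partner is `[CH2:5]=[N+:8]=[N-:1]`, where hydrogen takes the place of tert-butyl on C5. The alkyne is unchanged.

Which bonds change? C5-C6 forms and N1-C2 forms, and a five-membered ring closes. C5-N8 drops to a single bond, and C6-C2 goes from a triple to a double bond. The group that varies stands on C5, an atom that gains a bond.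

What should that group do to the barrier? The forecaster reasoned that tert-butyl would feed electron density into the dipole. It expected this to help the dipole attack an alkyne made somewhat poor by its ester group. The forecaster argued that the same group should also resist the bending of the dipole at C5, and that it would get in the way of the incoming alkyne. The forecaster judged this penalty to outweigh the electronic gain. The forecaster concluded that the hydrogen member would have the lower barrier, and that the tert-butyl member would sit above it by a net gap.

What follows is electronic energy at ωB97M-V/def2-TZVP on geometries from B3LYP-D3(BJ)/def2-SVP in the gas phase, with each barrier counted from the separated molecules, wherever nothing else is named. On the order of the two barriers, the blind forecast that the hydrogen member would have the lower barrier does not hold: the barrier in electronic energy above the separated molecules at ωB97M-V/def2-TZVP//B3LYP-D3(BJ)/def2-SVP in the gas phase for the hydrogen member, 16.1 kcal/mol, is higher than that for the tert-butyl member, 11.9 kcal/mol. The blind forecast of 2.0 kcal/mol for the gap by which the hydrogen member would lie below the other, both barriers taken in electronic energy above the separated molecules at ωB97M-V/def2-TZVP//B3LYP-D3(BJ)/def2-SVP in the gas phase, came out 6.2 kcal/mol too large.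

How large is the difference between the members? In the calculation, the barrier in electronic energy above the separated molecules at ωB97M-V/def2-TZVP//B3LYP-D3(BJ)/def2-SVP in the gas phase of the tert-butyl member lies 4.2 kcal/mol below that of the hydrogen member.

What do the two transition states look like? Bond orders are Wiberg bond orders in the IAO basis and charges are IAO charges, at B3LYP-D3(BJ)/def2-SVP. The transition state is early in both members. The bonds to ask about are C5-C6, at the atom with the group, and N1-C2, at the other end of the diazo unit. The two members are about the same in the share of its change in bond order that C5-C6 has made, the share of its change in bond order that N1-C2 has made, the charge on N1, the charge on C6 and the charge on C2, all at the transition state.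

Where do the two members part? On C5 itself, the charge on C5 at the transition state of the hydrogen member, -0.29 e, is more negative than that at the transition state of the tert-butyl member, -0.13 e.

Where does the step end? Both members end in the ring, with C5 now bonded to C6 and N8. The reaction energy in electronic energy between the separate, relaxed molecules of the two sides at ωB97M-V/def2-TZVP//B3LYP-D3(BJ)/def2-SVP in the gas phase for the hydrogen member, -59.7 kcal/mol, is higher than that for the tert-butyl member, -61.6 kcal/mol.

How far does the difference hang on the method? The barrier in electronic energy above the separated molecules at B3LYP-D3(BJ)/def2-SVP in the gas phase for the hydrogen member, 13.0 kcal/mol, is higher than that for the tert-butyl member, 8.1 kcal/mol.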